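`CC(=O)[C:3]1=[C:9](C)[CH2:6][S:8](=O)(=O)[CH2:2]1>>CC(=O)[C:3]([C:9](C)=[CH2:6])=[CH2:2].O=[S:8]=O`

`CO[C:3]1=[C:9](C)[CH2:6][S:8](=O)(=O)[CH2:2]1>>CO[C:3]([C:9](C)=[CH2:6])=[CH2:2].O=[S:8]=O`

The pair shown is made of two reactions of a single class: from left to right as drawn, a cheletropic loss of sulfur dioxide from a 3-sulfolene to a diene each time.

One group separates the two structures: the acetyl member has an acetyl group on C3, and the methoxy member has a methoxy group there. Left-hand side of each reaction: a single molecule, a five-membered ring of four carbons and one sulfur, the sulfur carrying two oxygens. Right-hand side: two molecules, an open-chain diene and sulfur dioxide. The bond changes are the same in both members. C6-S8 and C2-S8 are gone on the right, and S8 sits in the sulfur dioxide with its two oxygens, with no bond to carbon. C6-C9 rises to a double bond. C3-C2 rises to a double bond. C9-C3 drops to a single bond. The diene has C2 and C6 as its methylene ends and C3 and C9 as its inner carbons. Now the place of the changed group. On the left-hand side it is attached to C3, a ring carbon of the C3-C9 double bond, through the carbonyl carbon in the acetyl member and through oxygen in the methoxy member. That is an atom whose bonds change, with C2 standing between it and S8. On the right-hand side the group is on C3 as well, now an inner carbon of the diene, next to the methylene end C2.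

Lower means further towards the negative; at 1.0 kcal/mol or less apart, two reaction energies are too close to call; the four reaction energies are electronic energies, computed for the gas phase; a reaction energy is, for both members, the difference between the separate, relaxed molecules of the two sides, left-hand side subtracted from right-hand side; the four numbers rest on the structures optimised at B3LYP-D3(BJ)/def2-SVP. The acetyl member's reaction energy at B3LYP-D3(BJ)/def2-SVP amounts to 11.9 kcal/mol, the methoxy member's to 5.0 kcal/mol: a difference of 6.9 kcal/mol, and the methoxy member lies lower. At ωB97M-V/def2-TZVP the reaction energy of the acetyl member is 19.7 kcal/mol and that of the methoxy member 14.5 kcal/mol: the methoxy member is lower in reaction energy by 5.2 kcal/mol. Subtracting the acetyl member's reaction energy from the methoxy member's gives the energy of a formal exchange: the methoxy member's reaction forwards, the acetyl member's backwards. From B3LYP-D3(BJ)/def2-SVP to ωB97M-V/def2-TZVP, +7.8 kcal/mol is the shift of the acetyl member's reaction energy and +9.5 kcal/mol that of the methoxy member's: the difference goes from -6.9 kcal/mol to -5.2 kcal/mol, a change of 1.7 kcal/mol. The count for this class covers 397 pairs built from 293 reactions: one reaction energy shifts by 9.1 kcal/mol and a pair's difference by 0.7 kcal/mol (median sizes); in eight pairs out of ten the difference changes by 1.5 kcal/mol at most; a lower member can be named at B3LYP-D3(BJ)/def2-SVP in 300 pairs: at ωB97M-V/def2-TZVP the same member is lower in 269, the other in none, and the call is too close in 31; this pair was itself counted. Given a further pair from this class, the difference at B3LYP-D3(BJ)/def2-SVP is kept as the estimate at ωB97M-V/def2-TZVP, with 1.5 kcal/mol either way covering eight cases out of ten; the ranking is kept in 269 of 300 ranked pairs; single reaction energies are shifted at least twice as much, 9.1 kcal/mol against 0.7 kcal/mol in the median; the accuracy of either level is not what these counts test. Carried over unchanged, this pair's difference would be off by 1.7 kcal/mol, outside the 1.5 kcal/mol allowed; the ranking is the same both times: the methoxy member lies lower at B3LYP-D3(BJ)/def2-SVP and at ωB97M-V/def2-TZVP.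

How often such an estimate holds was counted on some computed cases of the class; for further cases it may hold less often.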